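I start with the drawing: `CCCc1ccc([N:7]2[CH2:8][C:5]2(C#N)C#N)cc1>>CCCc1ccc([N+:7](=[CH2:8])[C-:5](C#N)C#N)cc1`. The reactant holds a three-membered ring of one nitrogen and two carbons. N7 carries a phenyl ring, and that phenyl ring has a propyl chain para to N7. C5 carries two cyano groups. C8 is a plain methylene end with two hydrogens. On the right the ring is open. N7 now bears a formal plus charge and C5 a formal minus charge.

The step drawn here, read from left to right, is a ring opening of an aziridine to an azomethine ylide.

I commit to the bonds. C5-C8 breaks. N7-C8 rises to a double bond. Now the geometries. The saddle point and the minima on both sides were optimised at B3LYP-D3(BJ)/def2-SVP. Every other level is a single point on those geometries.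

That leaves me three questions. How high is the barrier at each level? What is the reaction energy at each? By how much does each barrier differ from the one at the geometry's own level?

The level is B3LYP-D3(BJ)/def2-SVP in the gas phase and the energies are given in electronic energy, unless something else is named; a barrier is counted from the reactant at its lowest located minimum. I begin at home, with a barrier in electronic energy above the reactant at its lowest located minimum at B3LYP-D3(BJ)/def2-SVP in the gas phase that comes to 24.2 kcal/mol. The first single point yields a barrier in electronic energy above the reactant at its lowest located minimum at B3LYP/6-31G(d)//B3LYP-D3(BJ)/def2-SVP in the gas phase that comes to 25.2 kcal/mol. The second brings a barrier in electronic energy above the reactant at its lowest located minimum at PBE0-D3(BJ)/def2-TZVP//B3LYP-D3(BJ)/def2-SVP in the gas phase that comes to 28.5 kcal/mol. The third gives me a barrier in electronic energy above the reactant at its lowest located minimum at M06-2X/6-311+G(d,p)//B3LYP-D3(BJ)/def2-SVP in the gas phase that comes to 32.1 kcal/mol. The fourth comes out with a barrier in electronic energy above the reactant at its lowest located minimum at ωB97X-D/def2-SVP//B3LYP-D3(BJ)/def2-SVP in the gas phase that comes to 29.9 kcal/mol.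

Now I set the open form against the ring. I write down a reaction energy of -2.5 kcal/mol in electronic energy between the separate, relaxed molecules of the two sides at B3LYP-D3(BJ)/def2-SVP in the gas phase. Beside it goes a reaction energy of 0.3 kcal/mol in electronic energy between the separate, relaxed molecules of the two sides at B3LYP/6-31G(d)//B3LYP-D3(BJ)/def2-SVP in the gas phase. Next I note a reaction energy of 2.2 kcal/mol in electronic energy between the separate, relaxed molecules of the two sides at PBE0-D3(BJ)/def2-TZVP//B3LYP-D3(BJ)/def2-SVP in the gas phase. Then comes a reaction energy of 5.6 kcal/mol in electronic energy between the separate, relaxed molecules of the two sides at M06-2X/6-311+G(d,p)//B3LYP-D3(BJ)/def2-SVP in the gas phase. The list closes with a reaction energy of 4.5 kcal/mol in electronic energy between the separate, relaxed molecules of the two sides at ωB97X-D/def2-SVP//B3LYP-D3(BJ)/def2-SVP in the gas phase.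

That leaves the third question. I go back to the barriers and take the single points in the same order.

I start with the one closest in name: in electronic energy in the gas phase, the change from B3LYP-D3(BJ)/def2-SVP to B3LYP/6-31G(d)//B3LYP-D3(BJ)/def2-SVP moves the barrier, counted from the reactant at its lowest located minimum, by 0.9 kcal/mol, which counts as about the same. Next, in electronic energy in the gas phase, the change from B3LYP-D3(BJ)/def2-SVP to PBE0-D3(BJ)/def2-TZVP//B3LYP-D3(BJ)/def2-SVP raises the barrier, counted from the reactant at its lowest located minimum, by 4.3 kcal/mol. Then, in electronic energy in the gas phase, the change from B3LYP-D3(BJ)/def2-SVP to M06-2X/6-311+G(d,p)//B3LYP-D3(BJ)/def2-SVP raises the barrier, counted from the reactant at its lowest located minimum, by 7.8 kcal/mol. And for the final one, in electronic energy in the gas phase, the change from B3LYP-D3(BJ)/def2-SVP to ωB97X-D/def2-SVP//B3LYP-D3(BJ)/def2-SVP raises the barrier, counted from the reactant at its lowest located minimum, by 5.6 kcal/mol.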